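`Fc1c(F)c(F)c([N:3]=[N+:2]=[N-:8])c(F)c1F.CO[C:9](C)=[CH2:5]`

Take nothing on trust and begin with what the drawing shows. N3, the azide nitrogen bonded to the ring, carries a pentafluorophenyl group, with five fluorines on that ring; N2 is the central nitrogen, with a formal positive charge, and N8 the terminal one, with a formal negative charge. On the other partner, C9 carries a methoxy group and a methyl group, and its neighbour C5 is a methylene end with two hydrogens. The step as drawn is `Fc1c(F)c(F)c([N:3]=[N+:2]=[N-:8])c(F)c1F.CO[C:9](C)=[CH2:5]>>CO[C@@:9]1(C)[N:3](c2c(F)c(F)c(F)c(F)c2F)[N:2]=[N:8][CH2:5]1`.

The step drawn here, read from left to right, is a 1,3-dipolar cycloaddition of an azide to an alkene.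

Check the right-hand side atom by atom. N3-C9 forms, N8-C5 forms, and these two new bonds join the ends of the azide to the two alkene carbons. C9-C5 drops to a single bond. N3-N2 drops to a single bond. The new ring holds five atoms. C9 now bears the methoxy group, the methyl group, N3 and C5. As drawn, C9 and C5 are plainly unlike, and so are N3 and N8: N3 bears the ring, N8 only its bond to N2. The drawing gives the two ends of the step and is silent on N3-C9 and N8-C5 along the way.

Claims about the path need a yardstick. Here, unless something else is named, an energy here is an electronic energy at B3LYP-D3(BJ)/def2-SVP in the gas phase and a barrier is counted from the complex of the two partners. Likewise, bond orders are Wiberg bond orders in the IAO basis.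

How far is N3 from C9, and N8 from C5, near the start of the stretch in which the bonds change? At 1% of the stretch of the path in which the bonds change, the electronic energy at B3LYP-D3(BJ)/def2-SVP in the gas phase is 12.6 kcal/mol above the complex of the two partners, with N3-C9 at 2.63 Å (bond order 0.04), N8-C5 at 2.54 Å (0.07).

And where on the way to N3-C9 and N8-C5 does the transition state lie? The transition state lies at 36% of the stretch of the path in which the bonds change.

How high is that summit? Its height comes out as a barrier of 19.9 kcal/mol above the complex of the two partners, in electronic energy at B3LYP-D3(BJ)/def2-SVP in the gas phase; beside it stands a barrier of 24.5 kcal/mol above the complex of the two partners, in electronic energy at ωB97M-V/def2-TZVP//B3LYP-D3(BJ)/def2-SVP in the gas phase.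

Do N8-C5 and N3-C9 change together, or one after the other? Along the path N8-C5 changes before N3-C9.

Can that order be given a figure, bond by bond? N8-C5 has made half of its change by 40% of the stretch of the path in which the bonds change, and N3-C9 has made half of its change by 67% of that stretch.

Where do N3-C9 and N8-C5 stand near the far end of the stretch? At 98% of the stretch of the path in which the bonds change, the electronic energy at B3LYP-D3(BJ)/def2-SVP in the gas phase is 7.0 kcal/mol below the complex of the two partners, with N3-C9 at 1.64 Å (bond order 0.80), N8-C5 at 1.47 Å (1.00).

In the calculation, at 98% of that stretch the path is not yet at its end: the energy there lies 8.7 kcal/mol above the minimum at the product end of the path.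

The calculation gives a reaction energy of -15.7 kcal/mol between the minima at the two ends of the path, in electronic energy at B3LYP-D3(BJ)/def2-SVP in the gas phase.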